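`C/[N:5]=[N+:4](\C)[N-:9]C1CCC1.[CH:1]#[CH:2]>>C[N:5]1[N:4](C)[N:9](C2CCC2)[CH:2]=[CH:1]1`

`C/[N:5]=[N+:4](\C)[N-:9]C(=O)C(F)(F)F.[CH:1]#[CH:2]>>C[N:5]1[N:4](C)[N:9](C(=O)C(F)(F)F)[CH:2]=[CH:1]1`

Each of the two reactions drawn here, read from left to right, is a 1,3-dipolar cycloaddition of an azimine to an alkyne.

Same in both reactions: the alkyne partner is acetylene, with C1 and C2 joined by a triple bond and one hydrogen on each carbon. The azimine keeps its chain of three nitrogens, N5, N4 and N9. N5 carries a methyl group and is drawn double-bonded to N4. N4 carries the second methyl group and the formal positive charge, and N9 carries the formal negative charge. For the cyclobutyl member and the trifluoroacetyl member alike, two bonds form: N5-C1 and N9-C2. No bond breaks as drawn. N5-N4 drops to a single bond, and C1-C2 goes from a triple bond to a double bond. The one changed group sits on N9, directly on a reacting atom that gains a bond. In the cyclobutyl member it is a cyclobutyl group, a four-membered carbon ring attached through one ring carbon. In the trifluoroacetyl member it is a trifluoroacetyl group, whose carbonyl carbon is bonded to N9 and to a trifluoromethyl group. Each product is a neutral five-membered ring of N5, N4, N9, C2 and C1, with methyl groups on N5 and N4 and the varied group on N9.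

One set of geometries, from B3LYP-D3(BJ)/def2-SVP, serves both levels; all barriers here are electronic energies in the gas phase; which barrier is the lower is said only for gaps over 1.0 kcal/mol; the zero of both barriers is the separated molecules. The cyclobutyl member's barrier stands at 13.1 kcal/mol and the trifluoroacetyl member's at 6.5 kcal/mol at B3LYP-D3(BJ)/def2-SVP: the trifluoroacetyl member has the lower barrier, by 6.6 kcal/mol. At ωB97M-V/def2-TZVP one finds a barrier of 17.4 kcal/mol for the cyclobutyl member and of 12.3 kcal/mol for the trifluoroacetyl member, a gap of 5.1 kcal/mol with the trifluoroacetyl member as the lower. With the change of level the cyclobutyl member's barrier moves by +4.3 kcal/mol and the trifluoroacetyl member's by +5.8 kcal/mol: the gap (the trifluoroacetyl member's barrier less the cyclobutyl member's) goes from -6.6 kcal/mol to -5.1 kcal/mol and so moves by 1.5 kcal/mol. Over 354 counted pairs, made of 297 reactions of this class, the sizes of the moves have these medians: 6.0 kcal/mol for a barrier, 0.5 kcal/mol for a gap; for eight of ten gaps the move is 1.6 kcal/mol or less; where the gap is called at B3LYP-D3(BJ)/def2-SVP, in 213 pairs, the order holds at ωB97M-V/def2-TZVP in 187, turns in 1 and is too close to call in 25; this pair is one of those counted. If a further pair of this class is in question, what the gap is at B3LYP-D3(BJ)/def2-SVP serves as the estimate at ωB97M-V/def2-TZVP, and eight of ten stay within 1.6 kcal/mol of that; a single barrier is another matter: its median move, 6.0 kcal/mol, is at least twice the gap's, 0.5 kcal/mol; these numbers are on the change of level alone, not on how true either level is. This pair's own move of the gap, 1.5 kcal/mol, lies within the 1.6 kcal/mol that covers eight cases of ten; the order of the two holds, with the trifluoroacetyl member the lower at B3LYP-D3(BJ)/def2-SVP as at ωB97M-V/def2-TZVP.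

How often such an estimate holds was counted on some computed cases of the class; for further cases it may hold less often.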